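Student: How high is the barrier when these two molecules swap their nitrogen partners in one four-membered ring, and how far off is a guess made from the drawings alone?

Tutor: Let us start with what the forecaster had. It saw the two reactants, `C=[CH:8][NH:2]N` and `C[NH:9][CH:7]=O`, the two products, `C=[CH:8][NH:9]C` and `N[NH:2][CH:7]=O`, and the list of bonds that change. It saw no energy, no distance and no geometry. To fix the names, partner A is `C=[CH:8][NH:2]N`, which bears N2 and C8, and partner B is `C[NH:9][CH:7]=O`, which bears C7 and N9. Read the drawings with me. The formyl carbon C7 sits on the amide nitrogen N9, and the vinyl carbon C8 sits on the hydrazine nitrogen N2. In the products each carbon is found on the other nitrogen. N9-C8 forms and C7-N2 forms, while N2-C8 breaks and N9-C7 breaks. The reacting atoms make a ring of four atoms at the transition state.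

From this the forecaster reasoned that a tight four-membered arrangement with four partial bonds should cost a great deal of energy. It argued that orbital overlap for such an exchange at two unsaturated carbons would be poor. The forecaster thought that attack of N2 on the carbonyl carbon could help, but it judged that this help could not be used to the full in so tight a ring. It also expected the conjugation of the amide to be given up as N9 lets go of C7. On the position of the saddle point, the forecaster reasoned that two groups merely trading places between two nitrogens should leave the energy of the two sides nearly unchanged, so that the transition state should lie midway. For the two bonds at N9 it expected a marked stretch beyond normal lengths, and it expected the bond to C7 to stay somewhat shorter than the new bond to C8.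

Now to the calculation, and geometry comes before energy. The optimised saddle point has N9-C8 at 1.69 Å at the transition state, where the product end of the path has N9-C8 at 1.37 Å at the product end of the path. For this forming bond, the blind forecast of 2.02 Å for N9-C8 at the transition state was 0.33 Å too long. The other bond at N9 starts with N9-C7 at 1.35 Å at the reactant end of the path, and the saddle point shows N9-C7 at 1.63 Å at the transition state. The forecast of 1.95 Å for N9-C7 was 0.32 Å too long.

Next comes the height of the climb, and a convention is needed for that: energies are given in electronic energy at ωB97M-V/def2-TZVP//B3LYP-D3(BJ)/def2-SVP in the gas phase, unless something else is named, and a barrier is counted from the separated molecules. The two sides of the reaction are separated by a reaction energy of 0.4 kcal/mol in electronic energy between the separate, relaxed molecules of the two sides at ωB97M-V/def2-TZVP//B3LYP-D3(BJ)/def2-SVP in the gas phase. For the climb itself the computed result is a barrier of 60.6 kcal/mol in electronic energy above the separated molecules at ωB97M-V/def2-TZVP//B3LYP-D3(BJ)/def2-SVP in the gas phase. On that number, the blind forecast of 58.0 kcal/mol for the barrier in electronic energy above the separated molecules at ωB97M-V/def2-TZVP//B3LYP-D3(BJ)/def2-SVP in the gas phase was 2.6 kcal/mol too low.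

What remains is where on the way the saddle point stands. One more convention: by bond order is meant the Wiberg bond order in the IAO basis, by charge the IAO charge, at B3LYP-D3(BJ)/def2-SVP. Looking at the ring as a whole, the four forming and breaking bonds have made 50% of their change in bond order on average at the transition state. The same structure carries a synchronicity of 0.91 at the transition state. As to its position, the blind forecast that the transition state would be central holds: this is a central transition state.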